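In `C[S@:2](=[O:1])[S:3][CH2:7]C#N>>C[S:2][OH:1].N#C[CH:7]=[S:3]`, one bond has to be made, H7-O1, and two have to be broken, H7-C7 and S3-S2. As drawn, from left to right, this step is a syn elimination of a thiosulfinate over five centres, giving a thiocarbonyl compound and a sulfenic acid. The thiosulfinate `C[S@:2](=[O:1])[S:3][CH2:7]C#N` holds two linked sulfur atoms: S2 carries a methyl group, O1 and S3, and its configuration is drawn as defined. O1 is joined to S2 alone, by a double bond, and carries no hydrogen. S3 is joined to C7, a methylene carbon that bears the cyano group and two hydrogens, one of them H7. In the sulfenic acid `C[S:2][OH:1]`, S2 has only its methyl group and O1 as partners, and O1 bears the former H7, which passes from C7. S2-O1 drops to a single bond. In the thiocarbonyl compound `N#C[CH:7]=[S:3]`, S3 is attached to C7 alone. C7-S3 rises to a double bond, and C7 there bears the cyano group and one hydrogen. Each reaction energy is taken between the separate, relaxed molecules of the two sides; the energies are electronic, in the gas phase; both levels are run on one set of geometries, from B3LYP-D3(BJ)/def2-SVP. This step's reaction energy is 14.1 kcal/mol at B3LYP/def2-SVP and 20.6 kcal/mol at B3LYP-D3(BJ)/def2-SVP: a shift of +6.5 kcal/mol. Over 83 counted steps of this class, shifts run from +6.1 kcal/mol to +8.6 kcal/mol in eight cases of ten, with a median of +7.3 kcal/mol; this step, one of those counted, lies inside that span. On a further step of the class, the estimate of the reaction energy at B3LYP-D3(BJ)/def2-SVP is the value at B3LYP/def2-SVP plus 7.3 kcal/mol, allowing 1.3 kcal/mol, that span's farthest reach from its median; the margin tells how well the one level can stand in for the other in this class, not how accurate either is. On this step: 14.1 kcal/mol plus 7.3 kcal/mol gives 21.4 kcal/mol; the calculation at B3LYP-D3(BJ)/def2-SVP has 20.6 kcal/mol, 0.8 kcal/mol away, inside the margin.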